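How does this rearrangement run, bond by bond, and how high is its barrier?

Let us begin with the drawing, `C/[N:8]=[CH:4]/[O:6][c:1]1cccc(C#N)c1>>C[N:8]([CH:4]=[O:6])[c:1]1cccc(C#N)c1`. On the left, O6 sits between two carbons: C1, which belongs to a benzene ring, and C4, which carries one hydrogen. The ring has a cyano group meta to C1. Next to C4 stands N8, joined to it by a double bond, and N8 also carries a methyl group. On the right the ring sits on N8, which now has three carbons around it: the methyl carbon, C1 and C4. So C1-N8 forms and C1-O6 breaks. In the drawing C4-N8 drops to a single bond and O6-C4 rises to a double bond. As drawn, from left to right, this step is a Chapman rearrangement.

What would one expect from these structures alone? The forecaster pictured N8 attacking C1 while C1-O6 gives way. It reasoned that the nitrogen lone pair would overlap poorly with the ring pi system. The cyano group meta to C1 was thought to help only through induction. The forecaster inferred its figure for the barrier from these considerations. The forecaster reasoned that nitrogen would be the better nucleophile and that C1 would have to be attacked before C1-O6 is released. C1-N8 should therefore run ahead of C1-O6. The path should pass through a single transition state with no intermediate. That transition state should have both bonds partly present and lie roughly midway between reactant and product.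

Now to the calculation. The setting, unless another is named: electronic energy, B3LYP-D3(BJ)/def2-SVP, the gas phase, with a barrier measured from the minimum at the reactant end of the path. By bond order is meant the Wiberg bond order in the IAO basis. Watch C1 as it stands between N8 and O6. Once 24% of the stretch of the path in which the bonds change lies behind, the electronic energy at B3LYP-D3(BJ)/def2-SVP in the gas phase has come to 35.0 kcal/mol above the minimum at the reactant end of the path; C1-N8 measures 2.02 Å (bond order 0.21), C1-O6 measures 1.53 Å (0.82).

Where does the transition state lie? The transition state lies at 41% of the stretch of the path in which the bonds change. On its position, the blind forecast that the transition state would be central holds: early or late is judged here by the bond orders: on average the two forming and breaking bonds have come 46% of their way at the transition state (early under 40%, late over 60%), which makes it central; the place on the way, in per cent of the stretch, is a second measure.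

How high does it stand? The calculation arrives at a barrier that comes to 42.9 kcal/mol above the minimum at the reactant end of the path, in electronic energy at ωB97M-V/def2-TZVP//B3LYP-D3(BJ)/def2-SVP in the gas phase. The path's own profile shows a barrier that comes to 43.7 kcal/mol above the minimum at the reactant end of the path, in electronic energy at B3LYP-D3(BJ)/def2-SVP in the gas phase. The blind forecast of 37.0 kcal/mol for the barrier in electronic energy above the minimum at the reactant end of the path at B3LYP-D3(BJ)/def2-SVP in the gas phase was 6.7 kcal/mol too low.

Do C1-N8 and C1-O6 change one after the other, or at once? C1-N8 is half changed at 42% of the stretch of the path in which the bonds change, and C1-O6 is half changed at 44% of that stretch. The blind forecast that C1-N8 would change before C1-O6 along the path does not hold: along the path C1-N8 and C1-O6 change together. For the shape of the path, the forecast that the path would run in one stage holds: along the path the bonds change in one stage.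

Look once more at C1-N8 and C1-O6. Once 77% of the stretch of the path in which the bonds change lies behind, the electronic energy at B3LYP-D3(BJ)/def2-SVP in the gas phase has come to 9.8 kcal/mol above the minimum at the reactant end of the path; C1-N8 measures 1.52 Å (bond order 0.93), C1-O6 measures 2.17 Å (0.07). The path goes on beyond the point at 77% of that stretch: the energy there is still 30.3 kcal/mol above the minimum at the product end of the path. The step comes with a -20.5 kcal/mol reaction energy between the minima at the two ends of the path, in electronic energy at B3LYP-D3(BJ)/def2-SVP in the gas phase.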